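`COC(=O)OC[C@:5]1([N:9](C)C)[N:4]=[N:3]1`

Bonds to track: C5-N4 and C5-N3, in `COC(=O)OC[C@:5]1([N:9](C)C)[N:4]=[N:3]1>>COC(=O)OC[C:5][N:9](C)C.[N:4]#[N:3]`. As drawn, from left to right, this step is a loss of dinitrogen from a diazirine to a carbene. The left side is one neutral molecule. Its three-membered ring holds C5, N4 and N3, and the drawing joins N4 to N3 by a double bond. Both bonds that break are single bonds as drawn, and both end on C5, the one carbon of the ring. Outside the ring, C5 carries a dimethylamino group through N9 and a methylene carbon, which leads through oxygen to a methyl carbonate group. The right side has two neutral molecules. One is the carbene, an open chain with no ring left in it: C5 has two bonds, to N9 and to the methylene carbon, and no charge is drawn on it. The other is dinitrogen, made of N4 and N3 and nothing else. Neither ring nitrogen stays attached to the carbene, and no bond is drawn on the right between atoms that were unbonded on the left. N4-N3 rises to a triple bond. The geometries, the harmonic frequencies and the energies all come from one level, B3LYP-D3(BJ)/def2-SVP in the gas phase; in this class one molecule becomes two; a reaction energy here is the product side's energy less the reactant side's, taken between the separate, relaxed molecules of the two sides; each species counts as an ideal gas at 1 atm, 298.15 K. A correction of -13.1 kcal/mol leads from this step's reaction energy of -16.1 kcal/mol in electronic energy to -29.2 kcal/mol in free energy. One molecule ends as two, so vibration has turned into free motion: the entropy term alone comes to -11.2 kcal/mol; beside the entropy term stands -1.9 kcal/mol of zero-point energy and thermal enthalpy. Whatever the class, over 8,144 computed steps in which one molecule becomes two, the largest with 24 non-hydrogen atoms, the median correction is -15.1 kcal/mol, four in five from -17.1 kcal/mol to -13.3 kcal/mol; for a step whose class is not counted, that gives: electronic reaction energy less 15.1 kcal/mol, margin 2.0 kcal/mol. That margin comes from the steps counted, most of which lose a small molecule, and does not hold for every class: many steps that split a molecule take off about 18 kcal/mol. In this one class 107 steps are counted: median correction -14.3 kcal/mol, four fifths of them between -14.8 kcal/mol and -12.9 kcal/mol; the step told here stands inside that range. Knowing the class sharpens the estimate: take 14.3 kcal/mol off the electronic reaction energy of a further step to reach the one in free energy, margin 1.4 kcal/mol (how far that range reaches from its median); both margins are on the correction between the two kinds of energy, neither on the level's own error. The coarser rule, worked on this step, gives -31.2 kcal/mol where the calculation has -29.2 kcal/mol: 2.0 kcal/mol apart, inside the coarser rule's margin of 2.0 kcal/mol. The class's rule on this step: -16.1 kcal/mol less 14.3 kcal/mol gives -30.4 kcal/mol, 1.2 kcal/mol from the computed -29.2 kcal/mol, inside the class's margin of 1.4 kcal/mol; of the two the class's rule lands nearer.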